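Bonds to account for in `COC(=O)[C:8]#[N+:2][N-:7]C.CCC[C:5]#[C:6]C>>CCC[c:5]1[n:7](C)[n:2][c:8](C(=O)OC)[c:6]1C`: C8-C6 and N7-C5 are the two that form.

As drawn, from left to right, this step is a 1,3-dipolar cycloaddition of a nitrile imine to an alkyne.

The nitrile imine is `C[N-:7][N+:2]#[C:8]C(=O)OC`. Its C8 carries the methyl ester group and is triple-bonded to N2, which holds the formal plus charge. N7, joined to N2, holds the formal minus charge and carries a methyl group. The alkyne is `C[C:6]#[C:5]CCC`, an internal one: C6-C5 is its triple bond, with a methyl group on C6 and a propyl chain on C5. As drawn, the ester carbon meets the methyl end of the alkyne, and the methylated nitrogen meets the propyl end. The product, `CCC[c:5]1[c:6](C)[c:8](C(=O)OC)[n:2][n:7]1C`, is an uncharged pyrazole whose new five-membered ring runs through N7, N2, C8, C6 and C5. N7 now bonds to N2, C5 and its methyl group, while N2 bears no substituent. Neither C8-N2 nor C6-C5 is drawn as a triple bond any more.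

Both barriers are electronic energies in the gas phase, counted from the separated molecules, on geometries from B3LYP-D3(BJ)/def2-SVP. This step's barrier reads 12.5 kcal/mol at M06-2X/def2-TZVP and 10.1 kcal/mol at ωB97M-V/def2-TZVP, a move by -2.4 kcal/mol. Of its class 112 steps are computed alike: for them that move has a median of -1.5 kcal/mol, and eight of ten lie between -2.1 kcal/mol and -1.1 kcal/mol: this step lies under the lower end of that span. Add the class's median to a barrier at M06-2X/def2-TZVP: in eight of ten or more of these steps the sum lay within 0.6 kcal/mol of the barrier at ωB97M-V/def2-TZVP; on a next step of the class allow for as much. With nothing added this step's barriers at M06-2X/def2-TZVP and at ωB97M-V/def2-TZVP lie 2.4 kcal/mol apart; the sum with the median, 11.0 kcal/mol, is 0.9 kcal/mol off, outside the allowance. None of the 112 steps counted is this step.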